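`Cl[C:5]([CH:4]=[CH2:6])=[CH2:3].CC(=O)/[CH:9]=[CH:2]/Cl`

Two carbon-carbon bonds have to be made here, C6-C2 and C3-C9, and no bond has to be broken outright. Of the bonds that stay, C4-C5 rises to a double bond, C6-C4 drops to a single bond, C5-C3 drops to a single bond and C2-C9 drops to a single bond. The whole change is written `Cl[C:5]([CH:4]=[CH2:6])=[CH2:3].CC(=O)/[CH:9]=[CH:2]/Cl>>CC(=O)[C@H:9]1[CH2:3][C:5](Cl)=[CH:4][CH2:6][C@@H:2]1Cl`.

The diene is `C=CC(=C)Cl`, labelled `Cl[C:5]([CH:4]=[CH2:6])=[CH2:3]`. Its four-carbon chain runs C3, C5, C4, C6, with methylene ends at C3 and C6. A chlorine sits on the inner carbon C5, and the other inner carbon, C4, carries one hydrogen. Of the two chain ends, C3 therefore stands next to the chlorine-bearing carbon, and C6 stands next to C4.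

The alkene is `CC(=O)/C=C/Cl`, labelled `CC(=O)/[CH:9]=[CH:2]/Cl`. Its two double-bonded carbons, C9 and C2, each carry one hydrogen. C9 also bears an acetyl group and C2 a chlorine, and these two substituents stand trans across the double bond. Both reacting carbons of the alkene are thus substituted, while both reacting ends of the diene carry only hydrogens.

The path treated here is the endo one, from the s-cis diene, and at its transition state the reacting atoms form a ring of six atoms.

The product is `CC(=O)[C@H]1CC(Cl)=CC[C@@H]1Cl`, labelled `CC(=O)[C@H:9]1[CH2:3][C:5](Cl)=[CH:4][CH2:6][C@@H:2]1Cl`, a cyclohexene whose six ring carbons run C9, C3, C5, C4, C6, C2. Its one ring double bond joins C5 and C4, and the diene's chlorine stays on C5. C3 and C6 are now ring methylene groups. The acetyl group stays on C9 and the alkene's chlorine on C2, so these two groups occupy neighbouring ring carbons, both of them stereocentres. One ring atom, C3, separates the acetyl-bearing C9 from the chlorine-bearing C5.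

For this reaction's class there is a card, counted over 49 reactions that we computed ourselves; as drawn, each is a Diels-Alder reaction, and each has a path that joins its two ends; all of them are computed here along the path that puts the dienophile's carbonyl, cyano or nitro group endo (under the diene, towards its two inner carbons) and places the carbon that bears it 1,3 to the diene's substituted carbon on the new ring, and pair a 2-substituted open-chain diene with an (E)-1,2-disubstituted alkene. A barrier counts from the separated molecules; all energies are electronic, at ωB97M-V/def2-TZVP//B3LYP-D3(BJ)/def2-SVP in the gas phase. Eight of ten barriers of the card lie between 15.5 kcal/mol and 25.4 kcal/mol; the median is 19.3 kcal/mol. As an estimate for a member left out, the median of the others has a mean absolute error of 3.1 kcal/mol; for 37% of the members it lies within two kcal/mol. Left out in its turn, this reaction is given 19.3 kcal/mol. The calculation gives a barrier of 17.3 kcal/mol. Among the card's barriers this one lies inside the span that holds eight of ten. The estimate missed by 2.0 kcal/mol, too high; that is smaller than the card's mean error of 3.1 kcal/mol. At the saddle point, C6-C2 measures 2.07 Å to 2.22 Å in eight of ten of the card's reactions, 2.15 Å by the card's estimate and 2.13 Å in the calculation; C3-C9 measures 2.24 Å to 2.47 Å in eight of ten of the card's reactions, 2.32 Å by the card's estimate and 2.40 Å in the calculation. The saddle point is early, judged by how far the bond changes have come.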